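`C[C:9](C)=[NH:4].C[CH:8](N)N`

C8-C9, H8-N4, C8-H8, C9-N4: which of these are made and which broken in `C[C:9](C)=[NH:4].C[CH:8](N)N>>C[C:9](C)([NH2:4])[C:8](C)(N)N`? In this step, as in every member of its class, a carbon-carbon bond forms, a hydrogen-nitrogen bond forms, a carbon-hydrogen bond breaks and a carbon-nitrogen double bond becomes a single bond; the members are steps that start from two molecules, all from a public data set and recomputed here. The sorting looks at the changing bonds and at which of them share an atom, at nothing beyond in the molecules; the members hold up to 10 non-hydrogen atoms.

What are the two molecules? The one on the left is an imine: C9 carries two methyl groups and a double bond to N4, and N4 carries one hydrogen. The one on the right is a diamine of ethane: C8 carries a methyl group, two amino groups and H8. Neither molecule holds a ring, and neither carries a formal charge.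

Which atom goes where? C8-H8 breaks and H8-N4 forms, which moves H8 from C8 to N4. C8-C9 forms and joins the two molecules into one. C9-N4 drops to a single bond.

What do the reacting atoms make at the saddle point? There C8, H8, N4 and C9 form a ring of four atoms.

What is new in the product? The C8-C9 bond links two carbons that bear no hydrogen. C9 now bears two methyl groups, the amino group of N4 and C8, while C8 bears a methyl group, two amino groups and C9. N4 carries two hydrogens, one of them the former H8.

Geometries from B3LYP-D3(BJ)/def2-SVP; on them electronic energies in the gas phase, barriers from the separated molecules.

This step's barrier reads 82.7 kcal/mol at B3LYP/def2-SVP and 74.5 kcal/mol at B3LYP-D3(BJ)/def2-SVP, a move by -8.2 kcal/mol. Its class, 76 steps computed alike, has a median of -4.4 kcal/mol for that change, with eight of ten from -6.0 kcal/mol to -3.3 kcal/mol: this step lies under the lower end of that span. What carries over to a next step computed alike is the barrier at B3LYP/def2-SVP plus the class's median, with an allowance of 1.6 kcal/mol, as an estimate of the barrier at B3LYP-D3(BJ)/def2-SVP: in the class itself that held for eight of ten or more of the steps. With nothing added this step's barriers at B3LYP/def2-SVP and at B3LYP-D3(BJ)/def2-SVP lie 8.2 kcal/mol apart; once the median is added the distance is 3.8 kcal/mol (the sum: 78.3 kcal/mol): outside the allowance. This step belongs to the 76 steps counted.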